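Look at this step with me: `CC(C)(c1cc(F)cc(F)c1)[C:8]#[CH:7].C[S:1][OH:3]>>CC(C)(c1cc(F)cc(F)c1)/[CH:8]=[CH:7]/[S@@:1](C)=[O:3]`. What sits at the reacting atoms? In `[CH:7]#[C:8]C(C)(C)c1cc(F)cc(F)c1` the triple bond stands at the end of the chain: C7 carries a hydrogen, and the group on C8 is a quaternary carbon bearing two methyl groups and a phenyl ring with two fluorines. The other molecule, `C[S:1][OH:3]`, has a methyl group on its sulfur atom S1, and S1 is joined to the oxygen O3, which holds H3.

The step drawn here, read from left to right, is a syn addition of a sulfenic acid to an alkyne over five centres, giving the vinyl sulfoxide.

What do you find on the product side? You find one molecule, `C[S@@:1](=[O:3])/[CH:7]=[CH:8]/C(C)(C)c1cc(F)cc(F)c1`, and it contains every atom of both reactants. Which bonds are new? C7-S1 forms, joining the sulfur to the terminal carbon. C8-H3 forms as well, placing the acid's hydrogen on the carbon that carries the quaternary group. And what is gone? O3-H3 breaks, and the oxygen is left with no hydrogen. C8-C7, a triple bond in the alkyne, is drawn as a double bond in the product. The sulfur-oxygen link, drawn single in the acid, is drawn double in the sulfoxide, and S1 is drawn there with one defined configuration. How do the new groups lie on the double bond? It is drawn trans: S1 and the quaternary carbon stand on opposite sides, and S1 and H3 stand on the same side.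

The class is one in which two molecules become one; for both reaction energies the reactant side's energy is taken off the product side's: a difference between the separate, relaxed molecules of the two sides; the geometries, the harmonic frequencies and the energies all come from one level, B3LYP-D3(BJ)/def2-SVP in the gas phase; 298.15 K, every species an ideal gas at 1 atm. In electronic energy the reaction energy is -26.4 kcal/mol, in free energy -11.0 kcal/mol: this step's correction comes to +15.4 kcal/mol. +13.2 kcal/mol is the entropy term by itself: two freely moving molecules have become one, which trades translation and rotation for vibration; the remaining +2.2 kcal/mol of the correction comes from zero-point energy and thermal enthalpy. For the 22,021 computed steps of whatever class in which two molecules become one, the largest with 28 non-hydrogen atoms, the correction has a median of +18.1 kcal/mol, and four in five lie between +16.1 kcal/mol and +19.7 kcal/mol; without a class to go by, the estimate is the electronic reaction energy plus 18.1 kcal/mol, give or take 2.0 kcal/mol. The margin is too narrow for some kinds of joining, though, whose correction is only about 15 kcal/mol. Narrowed to this class (289 counted steps) the median correction is +15.2 kcal/mol and four in five fall between +14.0 kcal/mol and +16.5 kcal/mol; this step lies inside that range. With the class known, add 15.2 kcal/mol to a further step's electronic reaction energy to get the one in free energy, with a margin of 1.3 kcal/mol (how far that range reaches from its median); a margin here is on the correction alone, not on the reaction energy's own accuracy. On this step, by the count of molecules alone, -26.4 kcal/mol plus 18.1 kcal/mol gives -8.3 kcal/mol, 2.7 kcal/mol from the computed -11.0 kcal/mol: outside the count's margin of 2.0 kcal/mol. The class's rule yields -26.4 kcal/mol plus 15.2 kcal/mol, that is -11.2 kcal/mol, and leaves 0.2 kcal/mol to the computed -11.0 kcal/mol: inside the class's margin of 1.3 kcal/mol; on this step the class's rule is the closer of the two.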